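The step `C[N:1]=[C:2]=Nc1ccco1.[O:5]=[CH:4][OH:3]>>C[NH:1]/[C:2](=N/c1ccco1)[O:5][CH:4]=[O:3]` has three drawn bond changes to make: N1-H3 forms, C2-O5 forms and O3-H3 breaks. C2 stands between N1, which carries a methyl group, and a second nitrogen, which carries the furan ring. In the acid, H3 is bonded to O3, and O5 is the carbonyl oxygen on C4. In the product, N1-C2 drops to a single bond, O5-C4 drops to a single bond and C4-O3 rises to a double bond. The step drawn here, read from left to right, is an addition of a carboxylic acid to a carbodiimide over a ring of six, giving the O-acylisourea.

The saddle point and the minima on both sides were optimised at B3LYP-D3(BJ)/def2-SVP, and every other level is a single point on those geometries. How high is the barrier at the level of the geometry? How far does that number differ at each other level, and what reaction energy does each level assign? Here the level is B3LYP-D3(BJ)/def2-SVP in the gas phase, energies are told in electronic energy and a barrier is measured from the separated molecules, save where something else is named.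

Take the shifts in turn, beginning with the functional kept and the basis set changed: from B3LYP-D3(BJ)/def2-SVP to B3LYP-D3(BJ)/def2-TZVP//B3LYP-D3(BJ)/def2-SVP the barrier, counted from the separated molecules, rises by 4.7 kcal/mol; both barriers are in electronic energy in the gas phase. Next, on that basis set with another functional, from B3LYP-D3(BJ)/def2-SVP to PBE0-D3(BJ)/def2-TZVP//B3LYP-D3(BJ)/def2-SVP the barrier, counted from the separated molecules, rises by 3.5 kcal/mol; both barriers are in electronic energy in the gas phase. With the basis set of the geometry kept and the functional changed, from B3LYP-D3(BJ)/def2-SVP to ωB97X-D/def2-SVP//B3LYP-D3(BJ)/def2-SVP the barrier, counted from the separated molecules, rises by 3.2 kcal/mol; both barriers are in electronic energy in the gas phase. A further basis set carries the remaining two levels, and the one opens the pair: from B3LYP-D3(BJ)/def2-SVP to B3LYP/6-31G(d)//B3LYP-D3(BJ)/def2-SVP the barrier, counted from the separated molecules, rises by 5.0 kcal/mol (this shift includes the effect of dropping the dispersion correction); both barriers are in electronic energy in the gas phase. For the other member of that pair, from B3LYP-D3(BJ)/def2-SVP to M06-2X/6-31G(d)//B3LYP-D3(BJ)/def2-SVP the barrier, counted from the separated molecules, rises by 4.4 kcal/mol; both barriers are in electronic energy in the gas phase.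

What are the barriers themselves? The calculation gives the step a barrier of 3.9 kcal/mol at B3LYP-D3(BJ)/def2-SVP in the gas phase, in electronic energy, above the separated molecules. The single point with the basis set changed yields a barrier of 8.6 kcal/mol at B3LYP-D3(BJ)/def2-TZVP//B3LYP-D3(BJ)/def2-SVP in the gas phase, in electronic energy, above the separated molecules. Another functional on that basis set brings a barrier of 7.4 kcal/mol at PBE0-D3(BJ)/def2-TZVP//B3LYP-D3(BJ)/def2-SVP in the gas phase, in electronic energy, above the separated molecules. The basis set of the geometry, under another functional, carries a barrier of 7.1 kcal/mol at ωB97X-D/def2-SVP//B3LYP-D3(BJ)/def2-SVP in the gas phase, in electronic energy, above the separated molecules. The remaining pair opens with a barrier of 8.9 kcal/mol at B3LYP/6-31G(d)//B3LYP-D3(BJ)/def2-SVP in the gas phase, in electronic energy, above the separated molecules. Its second member stands at a barrier of 8.3 kcal/mol at M06-2X/6-31G(d)//B3LYP-D3(BJ)/def2-SVP in the gas phase, in electronic energy, above the separated molecules.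

Now the reaction energies, in the same order of levels. The optimised structures of the two sides have a -21.3 kcal/mol reaction energy at B3LYP-D3(BJ)/def2-SVP in the gas phase, in electronic energy, between the separate, relaxed molecules of the two sides. Next comes a -14.9 kcal/mol reaction energy at B3LYP-D3(BJ)/def2-TZVP//B3LYP-D3(BJ)/def2-SVP in the gas phase, in electronic energy, between the separate, relaxed molecules of the two sides. The single point after it yields a -19.2 kcal/mol reaction energy at PBE0-D3(BJ)/def2-TZVP//B3LYP-D3(BJ)/def2-SVP in the gas phase, in electronic energy, between the separate, relaxed molecules of the two sides. The step is then assigned a -22.4 kcal/mol reaction energy at ωB97X-D/def2-SVP//B3LYP-D3(BJ)/def2-SVP in the gas phase, in electronic energy, between the separate, relaxed molecules of the two sides. The remaining pair opens with a -17.4 kcal/mol reaction energy at B3LYP/6-31G(d)//B3LYP-D3(BJ)/def2-SVP in the gas phase, in electronic energy, between the separate, relaxed molecules of the two sides. Its second member carries a -24.2 kcal/mol reaction energy at M06-2X/6-31G(d)//B3LYP-D3(BJ)/def2-SVP in the gas phase, in electronic energy, between the separate, relaxed molecules of the two sides.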